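`Fc1ccc([C:5]#[N+:8][O-:6])cc1.CC/[CH:9]=[CH:7]/C=O>>CC[C@@H:9]1[O:6][N:8]=[C:5](c2ccc(F)cc2)[C@H:7]1C=O`

`C[Si](C)(C)[C:5]#[N+:8][O-:6].CC/[CH:9]=[CH:7]/C=O>>CC[C@@H:9]1[O:6][N:8]=[C:5]([Si](C)(C)C)[C@H:7]1C=O`

One class holds both reactions shown: taken from left to right as drawn, either one is a 1,3-dipolar cycloaddition of a nitrile oxide to an alkene.

Same in both reactions: the alkene on the left-hand side, with an ethyl group on C9, an aldehyde group on C7, and the double bond C7-C9 between them. The other left-hand molecule is a nitrile oxide in both: C5 is triple-bonded to N8, N8 is bonded to O6, and the formal charges are positive on N8 and negative on O6. The right-hand side of each reaction is one molecule with a five-membered ring of O6, N8, C5, C7 and C9.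

Two bonds form, the same two in both reactions: C5-C7 and O6-C9. No bond is gone outright in the drawing. C5-N8 drops to a double bond, C7-C9 drops to a single bond, and the formal charges on N8 and O6 are absent on the right.

The one changed group is the substituent on C5. The reaction drawn first is the 4-fluorophenyl member. There a benzene ring is bonded to C5 through one ring carbon, and the fluorine, further off, stands on the opposite ring carbon. The reaction drawn second is the trimethylsilyl member. There C5 is bonded to a silicon atom carrying three methyl groups. On both sides of each reaction the group is bonded directly to C5, an atom whose bonds change; on the right, C5 is a ring atom.

Reaction energies are ranked with their signs, the more negative being the lower, and not ranked at 1.0 kcal/mol or less apart; only the medium changes; the reaction energies stay electronic and at B3LYP-D3(BJ)/def2-SVP; either member's reaction energy is a difference between the separate, relaxed molecules of the two sides: right-hand side less left-hand side; reactants and products keep their gas-phase structures, and the solvent model is applied to these in a single-point calculation.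

In the gas phase, -40.0 kcal/mol is computed as the reaction energy of the 4-fluorophenyl member, -26.0 kcal/mol as that of the trimethylsilyl member: a difference of 14.0 kcal/mol, and the 4-fluorophenyl member lies lower.

Taken in a conductor-like polarizable continuum model of toluene, the reaction energy is -39.1 kcal/mol in the 4-fluorophenyl member's case and -25.3 kcal/mol in the trimethylsilyl member's; the difference comes to 13.8 kcal/mol, and the lower value belongs to the 4-fluorophenyl member.

The difference, the trimethylsilyl member's reaction energy less the 4-fluorophenyl member's, is what a formal exchange would cost or give: the trimethylsilyl member's reaction forwards together with the 4-fluorophenyl member's backwards.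

The 4-fluorophenyl member's reaction energy shifts by +0.9 kcal/mol between the gas phase and the conductor-like model of toluene; the trimethylsilyl member's shifts by +0.7 kcal/mol; the difference reads +14.0 kcal/mol in the gas phase and +13.8 kcal/mol in the conductor-like model of toluene and so changes by 0.2 kcal/mol.

In this class, where 865 pairs of 961 reactions are counted, by size, reaction energies shift by 0.4 kcal/mol in the median and differences change by 0.3 kcal/mol; eight in ten differences change by no more than 0.7 kcal/mol; ranking is possible in the gas phase for 624 pairs: in the conductor-like model of toluene the ranking comes out the same in 589, opposite in none, too close to call in 35; this pair was itself counted.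

If a further pair from the class is to be judged, take the difference in the conductor-like model of toluene to be its value in the gas phase: within 0.7 kcal/mol of that value eight times out of ten; in 589 of the 624 ranked pairs the lower member stays the same; the 0.3 kcal/mol of a difference compares with 0.4 kcal/mol for a reaction energy on its own: larger, though not double; the accuracy of the continuum model is not what these counts test.

Carried over unchanged, this pair's difference would be off by 0.2 kcal/mol, within the 0.7 kcal/mol allowed; the ranking is the same both times: the 4-fluorophenyl member lies lower in the gas phase and in the conductor-like model of toluene.

How often such an estimate holds was counted on some computed cases of the class; for further cases it may hold less often.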